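One bond has to be made and one has to be broken in `CC(=O)OC[C:9](=[CH2:1])[CH2:4][N:6]=[N+:2]=[N-:8]>>CC(=O)OC[C:9]([CH2:1][N:8]=[N+:2]=[N-:6])=[CH2:4]`: N8-C1 forms and N6-C4 breaks.

Reading the left side the way I read any substrate, the azide is attached to C4 through N6, with N2 in the middle of the chain and N8 at its free end. C4 is joined to C9, and C9 carries the double bond to C1. C9 also carries a methylene group that leads to the ester group, and in the drawing that ester group stands the same on both sides. On the right side the azide is attached to C1 through N8, and N6 is now the free end. The carbon skeleton has to answer to this: C4-C9 rises to a double bond and C9-C1 drops to a single bond, in the same step. C4 ends up as the methylene end of the new double bond. The step drawn here, read from left to right, is a [3,3]-sigmatropic shift of an allylic azide (Winstein rearrangement). The molecules on the two sides of this step are the same, though atoms have changed places: the step is degenerate.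

The saddle point and the minima on both sides were optimised at B3LYP-D3(BJ)/def2-SVP, and every other level in this text is a single point on those geometries. Before I plan around a step like this, I want two things settled. How high is the barrier between the two sides? And how far does that number differ from one level to the next?

Unless something else is named, barriers are counted from the reactant at its lowest located minimum and given in electronic energy, in the gas phase, at B3LYP-D3(BJ)/def2-SVP. Three other levels come in here, and I take them one by one, starting with what each does to the barrier. Set against B3LYP-D3(BJ)/def2-SVP, M06-2X/def2-TZVP//B3LYP-D3(BJ)/def2-SVP raises the barrier, counted from the reactant at its lowest located minimum, by 2.9 kcal/mol; both barriers are in electronic energy in the gas phase. Next, with the basis set of that level kept and another functional in place, set against B3LYP-D3(BJ)/def2-SVP, PBE0-D3(BJ)/def2-TZVP//B3LYP-D3(BJ)/def2-SVP moves the barrier, counted from the reactant at its lowest located minimum, by 0.8 kcal/mol: the two values count as about the same; both barriers are in electronic energy in the gas phase. With the basis set of the geometries again, set against B3LYP-D3(BJ)/def2-SVP, ωB97X-D/def2-SVP//B3LYP-D3(BJ)/def2-SVP raises the barrier, counted from the reactant at its lowest located minimum, by 6.1 kcal/mol; both barriers are in electronic energy in the gas phase.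

Now the barriers themselves, the figure a synthetic chemist looks for in a paper. Keeping the structures of the saddle point and of the minima on both sides as B3LYP-D3(BJ)/def2-SVP gave them, the barrier in electronic energy above the reactant at its lowest located minimum in the gas phase is 25.3 kcal/mol at B3LYP-D3(BJ)/def2-SVP, 28.2 kcal/mol at M06-2X/def2-TZVP, 26.1 kcal/mol at PBE0-D3(BJ)/def2-TZVP and 31.4 kcal/mol at ωB97X-D/def2-SVP.

The last thing to read is the balance between the two ends of the step. The level of the geometries gives a reaction energy of 0.0 kcal/mol at B3LYP-D3(BJ)/def2-SVP in the gas phase, in electronic energy, between the reactant and the product, each at its lowest located minimum. Next comes a reaction energy of 0.5 kcal/mol at M06-2X/def2-TZVP//B3LYP-D3(BJ)/def2-SVP in the gas phase, in electronic energy, between the reactant and the product, each at its lowest located minimum. Then come a reaction energy of 0.4 kcal/mol at PBE0-D3(BJ)/def2-TZVP//B3LYP-D3(BJ)/def2-SVP in the gas phase, in electronic energy, between the reactant and the product, each at its lowest located minimum and a reaction energy of 0.1 kcal/mol at ωB97X-D/def2-SVP//B3LYP-D3(BJ)/def2-SVP in the gas phase, in electronic energy, between the reactant and the product, each at its lowest located minimum.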